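The bonds that have to be made and broken are named by the atom labels of the reaction `[OH+]=C(/[CH:4]=[CH:5]/Cl)/[CH:7]=[CH:1]/C(F)(F)F>>OC1=[CH:7][C@@H:1](C(F)(F)F)[C@H:5](Cl)[CH+:4]1`. The step drawn here, read from left to right, is a Nazarov cyclisation. The reactant is a singly charged cation, a protonated ketone: its oxygen carries one hydrogen and the formal positive charge, and it is joined by a double bond to an unlabelled carbon. That oxygen-bearing carbon holds two alkenyl arms. In one arm, C4 stands next to the oxygen-bearing carbon and is doubly bonded to C5; C4 carries a hydrogen, and C5 carries a hydrogen and a chlorine atom. In the other arm, C7 stands next to the oxygen-bearing carbon and is doubly bonded to C1; C7 carries a hydrogen, and C1 carries a hydrogen and the trifluoromethyl group. Read from end to end, the five carbons run C5, C4, the oxygen-bearing carbon, C7, C1, and the two ends of this chain, C1 and C5, are unbonded in the reactant. One bond forms in the step: C1-C5 closes between those ends. C5-C4 drops to a single bond, and C7-C1 drops to a single bond. No bond breaks as drawn. The product is a five-membered carbon ring, closed by the new bond. In it C1 and C5 are drawn as stereocentres, the oxygen is a hydroxyl group on a carbon doubly bonded to C7, and the formal positive charge stands on C4. In this class one molecule passes through the saddle point; level, geometries and harmonic frequencies: B3LYP-D3(BJ)/def2-SVP, gas phase; both barriers count from the reactant at its lowest located minimum. Vibrations keep half a quantum each even at absolute zero: the zero-point energy; its change on the way to the saddle point goes into the barrier. 25.1 kcal/mol in electronic energy, 24.1 kcal/mol with zero-point energy: a correction of -1.0 kcal/mol. Over 133 counted reactions of the class: a median of -0.8 kcal/mol, -1.0 kcal/mol to -0.5 kcal/mol for four in five. What to try on a further reaction of the class: take off 0.8 kcal/mol, allow a margin of 0.3 kcal/mol; at least four cases in five stayed inside that. For this reaction the median correction gives 24.3 kcal/mol, the computed barrier 24.1 kcal/mol: a gap of 0.2 kcal/mol, inside the margin.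

How often such an estimate holds was counted on some computed cases of the class; for further cases it may hold less often.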